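`C=CC[N+:5](=[CH2:9])[O-:3].N#C/[CH:6]=[CH:4]\C#N>>C=CC[N:5]1[CH2:9][C@@H:6](C#N)[C@@H:4](C#N)[O:3]1`

`C1CC1[N+:5](=[CH2:9])[O-:3].N#C/[CH:6]=[CH:4]\C#N>>N#C[C@@H:6]1[CH2:9][N:5](C2CC2)[O:3][C@@H:4]1C#N`

Each of the two reactions drawn here, read from left to right, is a 1,3-dipolar cycloaddition of a nitrone to an alkene.

The alkene partner is the same in both reactions: a two-carbon double bond between C6 and C4, with one cyano group on each carbon, the two drawn cis. The working part of the nitrone is the same as well. C9 is a methylene end, double-bonded to N5, and N5 also carries O3. N5 is drawn with a positive charge and O3 with a negative one. Two bonds form in each reaction: C9-C6 and O3-C4. No bond breaks as drawn. C9-N5 drops to a single bond, and C6-C4 drops to a single bond. The one group that changes sits directly on N5, the middle atom of the nitrone, and N5 is bonded to both C9 and O3, the two nitrone atoms that gain a new bond. In the allyl member that group is a three-carbon chain ending in a double bond, joined to N5 through its methylene carbon. In the cyclopropyl member it is a three-membered ring, joined to N5 through one ring carbon. Each product is a neutral five-membered ring of N5, C9, C6, C4 and O3, with cyano groups on C6 and C4. The allyl member's product keeps the allyl double bond intact on N5, and the cyclopropyl member's product keeps its three-membered ring on N5.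

A barrier means, for both members, the height above the separated molecules; the energies at both levels rest on the geometries optimised at B3LYP-D3(BJ)/def2-SVP; a gap is called only where it is larger than 1.0 kcal/mol; the barriers are given in electronic energy, in the gas phase. The members are compared by their exo transition states, and the endo ones are left out.

The barriers at B3LYP/def2-SVP are 9.7 kcal/mol for the allyl member and 11.3 kcal/mol for the cyclopropyl member; between the two lies a gap of 1.6 kcal/mol, the allyl member being the lower.

At B3LYP-D3(BJ)/def2-SVP, the allyl member has a barrier of 2.2 kcal/mol and the cyclopropyl member one of 3.9 kcal/mol, a gap of 1.7 kcal/mol with the allyl member as the lower.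

Going from B3LYP/def2-SVP to B3LYP-D3(BJ)/def2-SVP, the barrier of the allyl member moves by -7.5 kcal/mol, that of the cyclopropyl member by -7.4 kcal/mol; taken as the cyclopropyl member's barrier less the allyl member's, the gap is +1.6 kcal/mol at B3LYP/def2-SVP and +1.7 kcal/mol at B3LYP-D3(BJ)/def2-SVP, a move of 0.1 kcal/mol.

Over 161 counted pairs, made of 208 reactions of this class, by size, the median move is 8.5 kcal/mol for a barrier and 0.6 kcal/mol for a gap, and eight gaps of ten move by 1.1 kcal/mol or less; among the 95 pairs with a called gap at B3LYP/def2-SVP the order is the same at B3LYP-D3(BJ)/def2-SVP for 84, the other way round for none and too close to call for 11; the count takes in this pair too.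

Where a further pair of the class comes in, carry the gap over from B3LYP/def2-SVP to B3LYP-D3(BJ)/def2-SVP unchanged and allow 1.1 kcal/mol, which covers eight cases of ten; against a gap's 0.6 kcal/mol, a barrier's own median move is 8.5 kcal/mol: twice as much or more; none of these numbers says how accurate either level is.

With 0.1 kcal/mol, the move of this pair's gap lies within the allowance of 1.1 kcal/mol; the pair's order holds: the allyl member has the lower barrier at B3LYP/def2-SVP and at B3LYP-D3(BJ)/def2-SVP.

How often such an estimate holds was counted on some computed cases of the class; for further cases it may hold less often.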